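The forecaster had the drawing and little else: the two molecules, the product, the bonds that change, the level and the medium. What it could not see was any energy, any length or any charge from the calculation. A synthetic chemist starts from the same kind of sheet of paper, so start there too. The step, read from left to right, is `C[C:2]#[N+:8][CH2-:4].C[C:9](C1CC1)=[CH2:5]>>C[C:2]1=[N:8][CH2:4][CH2:5][C@:9]1(C)C1CC1`.

The step drawn here, read from left to right, is a 1,3-dipolar cycloaddition of a nitrile ylide to an alkene.

Partner A is `[CH2-:4][N+:8]#[C:2]C`, which bears C2, C4 and N8, and partner B is `[CH2:5]=[C:9](C)C1CC1`, which bears C5 and C9.

Partner A is a chain of three heavy atoms, C2, N8 and C4, with a methyl group on C2, a formal positive charge on N8 and a formal negative charge on C4. Partner B is an alkene with a bare methylene end, C5, while C9 carries a methyl group and a cyclopropyl ring. Two bonds form, C2-C9 and C4-C5, and C9-C5 drops to a single bond, while C2-N8 drops from a triple to a double bond. The product has a five-membered ring with one carbon-nitrogen double bond in it. C9 ends up with four carbon neighbours.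

The forecaster reasoned that C4, the negative end of the dipole, would be the carbon reaching out to the alkene. It expected the two groups on C9 to push electron density, and it judged C5 to be the open end of the double bond. From this the forecaster expected C4-C5 to be the shorter of the two forming bonds at the transition state. It expected C2-C9 to stay long, since that bond would have to form at a fully substituted carbon carrying a cyclopropyl ring. The forecaster reasoned that a dipole so high in energy, meeting an electron-rich alkene, would reach the transition state early. It expected the free-energy barrier to come mainly from the loss of translational and rotational freedom when two molecules combine, with a surcharge for the quaternary centre being built at C9.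

Now the path itself, from the separate partners to the ring. The path has a single stage.

At the saddle point the calculation has C4-C5 measuring 2.50 Å at the transition state, on the way to C4-C5 measuring 1.54 Å at the product end of the path. The blind forecast of 2.15 Å for C4-C5 at the transition state came out 0.35 Å too short.

For the other new bond, the optimised structure has C2-C9 measuring 2.42 Å, on the way to C2-C9 measuring 1.54 Å at the product end of the path. The blind forecast of 2.45 Å for C2-C9 at the transition state came out 0.03 Å too long, which counts as a hit. The guess that C4-C5 would be the shorter of the two forming bonds did not hold.

Distances are one ruler, and a chemist likes a second one. Here that second ruler is the bond order, and the charges are IAO charges and the bond orders are of Wiberg's kind, in the IAO basis, at B3LYP-D3(BJ)/def2-SVP. The two new bonds at the saddle point show a bond order of 0.22 for C2-C9 at the transition state and a bond order of 0.24 for C4-C5. Set against where each bond ends up, C2-C9 stands at 23% of its change in bond order, and C4-C5 stands at 24% of its change in bond order. C4-C5 and C2-C9 are about equally far along at the transition state. On average the two forming bonds stand at 24% of their change in bond order at the transition state. On the look of the saddle point, the blind forecast that the transition state would be early holds: the transition state is early.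

The two bonds already present in the partners have their own numbers there: the structure shows a bond order of 1.65 for C9-C5 at the transition state and a bond order of 1.44 for C4-N8.

Then the orbitals of the two molecules. Partner A has the HOMO of partner A at -5.3 eV at B3LYP-D3(BJ)/def2-SVP and the LUMO of partner A at -0.1 eV at B3LYP-D3(BJ)/def2-SVP. Partner B has the HOMO of partner B at -6.6 eV at B3LYP-D3(BJ)/def2-SVP and the LUMO of partner B at 0.4 eV at B3LYP-D3(BJ)/def2-SVP. The gap from the HOMO of partner B to the LUMO of partner A at B3LYP-D3(BJ)/def2-SVP, 6.5 eV, is larger than the gap from the HOMO of partner A to the LUMO of partner B at B3LYP-D3(BJ)/def2-SVP, 5.7 eV.

That leaves the energies, and a word on how they are counted. The level is ωB97M-V/def2-TZVP//B3LYP-D3(BJ)/def2-SVP in the gas phase and the energies are given in free energy (harmonic, 1 M), unless something else is named; a barrier is counted from the separated molecules. Across the whole step the calculation gives a -58.1 kcal/mol reaction energy in free energy (harmonic, 1 M) between the separate, relaxed molecules of the two sides at ωB97M-V/def2-TZVP//B3LYP-D3(BJ)/def2-SVP in the gas phase.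

The climb to the saddle point can be split into the price of bending each partner into shape and what the two bent partners then get back from each other. The 11.1 kcal/mol of electronic energy to distort partner A, the 5.4 kcal/mol of electronic energy to distort partner B and the electronic interaction energy of -11.2 kcal/mol between them add up to the barrier of 5.3 kcal/mol in electronic energy above the separated molecules at B3LYP-D3(BJ)/def2-SVP in the gas phase. The electronic distortion energy of partner B at B3LYP-D3(BJ)/def2-SVP in the gas phase, 5.4 kcal/mol, is smaller than that of partner A, 11.1 kcal/mol.

The step was also placed in a continuum of solvent, a polar one and a nonpolar one. Going from the gas phase to the SMD (solvation model based on density) continuum model of acetonitrile at B3LYP-D3(BJ)/def2-SVP, in electronic energy, raises the barrier, counted from the separated molecules, by 2.0 kcal/mol. Going from the gas phase to the SMD (solvation model based on density) continuum model of toluene at B3LYP-D3(BJ)/def2-SVP, in electronic energy, raises the barrier, counted from the separated molecules, by 1.6 kcal/mol.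

Last comes the free-energy climb, the figure a chemist reads for any reaction, taken across several functionals on the same geometries. With the saddle point and the minima on both sides kept as optimised at B3LYP-D3(BJ)/def2-SVP, the barrier in free energy (harmonic, 1 M) above the separated molecules in the gas phase comes to 16.3 kcal/mol at B3LYP-D3(BJ)/def2-SVP, 18.4 kcal/mol at B3LYP-D3(BJ)/def2-TZVP, 18.5 kcal/mol at M06-2X/6-311+G(d,p), 17.0 kcal/mol at M06-2X/6-31G(d) and 19.3 kcal/mol at ωB97M-V/def2-TZVP. The blind forecast of 19.0 kcal/mol for the barrier in free energy (harmonic, 1 M) above the separated molecules at ωB97M-V/def2-TZVP//B3LYP-D3(BJ)/def2-SVP in the gas phase came out 0.3 kcal/mol too low, which counts as a hit.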